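To the forecaster, the first things worth attention were the acetate group and the hydrogen on the neighbouring carbon of the three-membered ring. The reaction is `C1C[C@]2([C@@H](CCC([C@@H]2C[C@@]23[C@@H:3](O2)[C@H:8]([O:1][C:5](=[O:4])C)C(=CC3=O)CO)=C)[C@](CO)(C1)C)C>>[C@]12(C)[C@H]([C@@](CCC2)(CO)C)CCC([C@@H]1C[C@]12[C:3](=[CH:8]C(CO)=CC1=O)O2)=C.C[C:5](=[O:1])[OH:4]`. This is a loss of acetic acid from an acetate.

In the reactant, C3 is a member of a three-membered ring with an oxygen atom and carries H3. The neighbouring C8 carries the acetate through O1, and O4 is the carbonyl oxygen of that acetate. Two bonds break, C3-H3 and C8-O1, and one forms, O4-H3. C3-C8 becomes double. In the acetic acid, O1-C5 turns into a double bond and C5-O4 drops to a single bond. The three-membered ring is present in the product too, now with a double bond at C3.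

The forecaster pictured a cyclic transition state in which O4 would remove H3 from C3 while C8-O1 would break. It reasoned that the breaking of C8-O1 would be further advanced than the proton transfer, with cationic character on C8 and negative charge on the acetate. The forecaster argued that the alkene next to C8 would delocalize positive charge and ease the ionization of C8-O1. It also reasoned that high s character in the C3-H3 bond would make H3 somewhat more acidic. The main penalty was expected from the product. The forecaster judged that a double bond at a carbon of a three-membered ring would be very costly, and that little of that cost could be avoided as C3 flattened. The epoxide oxygen and the nearby ketone should also weaken the stabilization of the cation, and the rigid ring should exact a small price for bringing O4 close to H3. Allylic help should lower the barrier, but the forecaster concluded that the cost of the product would more than offset it. The forecaster expected C8-O1 to be strongly stretched in an ion-pair-like structure. It argued that C3 would be hard to rehybridize, so the proton should be in flight and short of full delivery.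

The origin of the energies and geometries is the neural network potential OrbMol v2. The potential imitates ωB97M-V in def2-TZVPD. Each electronic energy includes a correction from a small network taught on similar steps at the potential's target DFT level. Barriers start from the path's first minimum, in gas-phase free energy (low modes treated after Grimme, at 298 K and 1 atm).

For the step as a whole, the calculation finds a 39.0 kcal/mol reaction energy, between the minima at either end, the products lying together as one complex. Next comes a 64.8 kcal/mol barrier. The blind forecast of 52.0 kcal/mol for the barrier ended up 12.8 kcal/mol too low. The barrier is that of one starting conformer.

Now the bonds themselves: the Wiberg bond orders are those of GFN2-xTB. Around H3, the transition state shows a C3-H3 bond order of 0.32 in the transition structure and an O4-H3 bond order of 0.51. Within the acetate unit, the same structure has an O1-C5 bond order of 1.59 and a C5-O4 bond order of 1.31. Between the two ring carbons and the departing oxygen, it has a C3-C8 bond order of 1.42 and a C8-O1 bond order of 0.12.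

Distances come next. The reactant has C3-H3 of length 1.09 Å in the path's first minimum, against C3-H3 measuring 1.40 Å at the transition state. For H3 and O4, the product shows an O4-H3 distance of 0.98 Å at the product end, and the saddle point shows O4-H3 of length 1.20 Å in the transition state. The forecast of 1.27 Å for O4-H3 lay 0.07 Å too long. On the other side of the acetate, the reactant shows C8-O1 measuring 1.45 Å at the path's start, and the saddle point shows C8-O1 of length 2.26 Å in the transition structure. The forecast of 2.30 Å for C8-O1 came out 0.04 Å too long. The correction enters the electronic energy only, and the thermal terms are the potential's own.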